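`[O:3]=[C:5]([NH2:4])[N:2]1[CH2:1][C@@H]2[C@H](c3ccccc3)N(N=C2/C(=C/c2ccccc2)[CH2:6]1)C`

Both sides of this step carry the same skeleton. N2 sits in a ring between the methylenes C1 and C6, and that ring shares an edge with a second ring holding a pair of bonded nitrogens, one of them bearing a methyl group. A phenyl group hangs off that second ring, and a benzylidene arm stands on the ring carbon next to C6.

`[O:3]=[C:5]([NH2:4])[N:2]1[CH2:1][C@@H]2[C@H](c3ccccc3)N(N=C2/C(=C/c2ccccc2)[CH2:6]1)C`

The moving part is the group on N2: C5 carries O3 and the amino nitrogen N4, and the whole unit turns about C5-N2. The step is a turn about the carbon-nitrogen bond in a urea. Every bond stays in place, and start and end share one drawing. A neural network potential named OrbMol v2 yielded both energies and geometries.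

The forecaster read N2 and N4 as rivals, both feeding their lone pairs into the carbonyl carbon C5, and concluded that each carbon-nitrogen bond held less double-bond character than in a simple amide, which put the barrier well below the amide range. The alkyl groups on N2 made it a better donor and pushed the estimate up a little, while the bare gas phase offered nothing to stabilise the polar planar form. For the saddle point, the forecaster pictured the N2 lone pair lying roughly in the urea plane, with N2 turning pyramidal and C5-N2 losing its partial double bond. N4 was thought to make up the loss by donating harder, tightening C5-N4. Start and end were taken to differ only in which ring methylene sat beside oxygen and which sat beside the amino group. C1 neighboured the ring-fusion methine and C6 the benzylidene carbon, whose phenyl perhaps crowded its side a little, yet both were methylenes, so the forecaster allowed only a small gap and leaned toward the end being marginally higher.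

Now the numbers. Values are gas-phase electronic energy, measured from the starting form. The step costs a 10.0 kcal/mol barrier. The path began from one initial conformer. The forecast of 11.0 kcal/mol for the barrier was 1.0 kcal/mol too high. The end lies 1.3 kcal/mol above the start. Subtraction leaves 8.7 kcal/mol for the reverse step. The guess for end minus start, 0.3 kcal/mol, lay 1.0 kcal/mol too low.

On to the geometry. At the start C1 stands on the side of O3, and at the end C6 does. At the saddle point the torsion O3-C5-N2-C6 comes to 65°; it is about 155° at the start and about -10° at the end. The torsion O3-C5-N2-C1 is about 10° at the start, -64° at the saddle point and about -155° at the end. At the saddle point C1 and C6 straddle the carbonyl plane and lean toward O3. Watch the axis next. C5-N2 runs from 1.38 Å at the start to 1.44 Å at the transition state and to 1.38 Å at the end. The guess of 1.46 Å for the axis at the transition state ended up 0.02 Å too long. The atoms around it go in the notes too. The sum of the three bond angles at N2 is 351° at the start, about 340° at the saddle point and 352° at the end. C5-N4 is 1.38 Å at the start, 1.35 Å at the transition state and 1.39 Å at the end, and at the start C5-O3 is 1.22 Å, at the transition state 1.21 Å, at the end 1.22 Å. The potential was fitted to ωB97M-V with def2-TZVPD. One last item for the to-do list. Just one of the two paths over the top was calculated.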